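Notes for later. Reactant end of the path: every drawn bond of the bicyclic reactant `O=C1O[C@@H]2C=C[C@H]1C[C@@H]2[N+](=O)[O-]` is still in place. The whole step as drawn, with labels on the reacting atoms, is `O=[N+]([O-])[C@H]1C[C@H:3]2[C:4](=O)[O:2][C@@H:5]1[CH:8]=[CH:9]2>>O=[C:4]=[O:2].O=[N+]([O-])[C@H]1C[CH:3]=[CH:9][CH:8]=[CH:5]1`. The step drawn here, read from left to right, is a retro-Diels-Alder loss of carbon dioxide from the bicyclic adduct of a 2-pyrone and an alkene.

Read the reactant off the drawing. C3 and C5 are the two bridgeheads, and three bridges join them. One bridge is the lactone link: C3 carries the carbonyl carbon C4, C4 carries O2, and O2 goes on to C5. Another bridge is the alkene, with C9 on C3 and C8 on C5, and a double bond between C8 and C9. The remaining bridge holds two saturated carbons that have no labels: a methylene on C3 and the carbon with the nitro group on C5.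

Now the product side. Two bonds break, C3-C4 and C5-O2. That cuts the lactone bridge out at both of its ends. C4, O2 and the carbonyl oxygen leave as `O=[C:4]=[O:2]`, and O2-C4 rises to a double bond. The rest of the skeleton stays behind as the ring `O=[N+]([O-])[C@@H]1[CH:5]=[CH:8][CH:9]=[CH:3]C1`. In it C3-C9 rises to a double bond, C8-C5 rises to a double bond, and C9-C8 drops to a single bond. That ring has six atoms and two double bonds, and the nitro group is still on its carbon.

Ground rules for the numbers. Here the level is B3LYP-D3(BJ)/def2-SVP in the gas phase, energies are told in electronic energy and a barrier is measured from the minimum at the reactant end of the path, save where something else is named. Bond orders are Wiberg bond orders in the IAO basis. The path runs in one stage.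

Watch C3-C4 and C5-O2: the point at 1% of the stretch of the path in which the bonds change has an electronic energy at B3LYP-D3(BJ)/def2-SVP in the gas phase of 7.3 kcal/mol above the minimum at the reactant end of the path, with 1.53 Å for C3-C4 (bond order 0.92), 1.60 Å for C5-O2 (0.83).

Where does the transition state lie on this stretch? The transition state is reached at 51% of the stretch of the path in which the bonds change. How far have the bond changes come there? Judged by how far the bond changes have come at the transition state, 53% on average (under 40% early, over 60% late), the transition state is central; the per cent of the stretch says where it lies on the way, which is another measure. And how high does the path go? The crest stands at a barrier of 32.0 kcal/mol at B3LYP-D3(BJ)/def2-SVP in the gas phase, in electronic energy, above the minimum at the reactant end of the path. Right beside it comes a barrier of 39.4 kcal/mol at ωB97M-V/def2-TZVP//B3LYP-D3(BJ)/def2-SVP in the gas phase, in electronic energy, above the minimum at the reactant end of the path.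

Do C3-C4 and C5-O2 change together or one after the other? Along the path C3-C4 lags behind C5-O2. In numbers, C5-O2 reaches half of its change at 39% of the stretch of the path in which the bonds change, and C3-C4 reaches half of its change at 59% of that stretch.

Watch the same two bonds again: the point at 77% of the stretch of the path in which the bonds change has an electronic energy at B3LYP-D3(BJ)/def2-SVP in the gas phase of 22.4 kcal/mol above the minimum at the reactant end of the path, with 2.09 Å for C3-C4 (bond order 0.23), 2.33 Å for C5-O2 (0.07). From the point at 77% of that stretch the energy has 34.2 kcal/mol yet to fall to the minimum at the product end of the path. The step comes out at a reaction energy of -11.8 kcal/mol at B3LYP-D3(BJ)/def2-SVP in the gas phase, in electronic energy, between the minima at the two ends of the path.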